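`C=C/[CH:3]=[N+:8](\C)[CH2-:6].CO[CH:1]=[CH2:2]>>C=C[C@H:3]1[N:8](C)[CH2:6][CH2:2][C@H:1]1OC`

`CC(=O)/[CH:3]=[N+:8](\C)[CH2-:6].CO[CH:1]=[CH2:2]>>CO[C@@H:1]1[C@H:3](C(C)=O)[N:8](C)[CH2:6][CH2:2]1`

As drawn, from left to right, either reaction is a 1,3-dipolar cycloaddition of an azomethine ylide to an alkene.

Same in both: the alkene partner and the ylide core. The alkene carries methoxy on C1, and C2 is a bare methylene end. The ylide is a three-atom chain, C3, N8, C6, with a methyl on N8; as drawn, N8 holds the positive charge, C6 the negative one, and C3-N8 is a double bond. Two bonds form, C3-C1 and C6-C2. Nothing is drawn as breaking outright: C1-C2 drops to a single bond, and C3-N8 drops to a single bond. The one change is the group on C3: a vinyl group in the vinyl member, an acetyl group in the acetyl member. It sits directly on a reacting atom, the one that gains the bond to C1. As drawn, the vinyl double bond and the acetyl carbonyl both stay intact. Each product is a neutral pyrrolidine, a five-membered ring of N8, C3, C1, C2 and C6. It keeps the methyl on N8, the methoxy on C1 and the varied group on C3, so those last two groups stand on neighbouring ring carbons. C2 and C6 are methylene carbons.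

Each structure is the one optimised at B3LYP-D3(BJ)/def2-SVP, whatever the level of its energy; which barrier is the lower is said only for gaps over 1.0 kcal/mol; either member's barrier starts from the separated molecules; the kind of energy and the medium stay the same throughout: electronic energy, in the gas phase. The vinyl member's barrier stands at 5.7 kcal/mol and the acetyl member's at 8.1 kcal/mol at M06-2X/def2-TZVP; between the two lies a gap of 2.4 kcal/mol, the vinyl member being the lower. At ωB97M-V/def2-TZVP, the vinyl member has a barrier of 4.8 kcal/mol and the acetyl member one of 7.3 kcal/mol: the two lie 2.5 kcal/mol apart, and the vinyl member has the lower barrier. With the change of level the vinyl member's barrier moves by -0.9 kcal/mol and the acetyl member's by -0.8 kcal/mol; taken as the acetyl member's barrier less the vinyl member's, the gap is +2.4 kcal/mol at M06-2X/def2-TZVP and +2.5 kcal/mol at ωB97M-V/def2-TZVP, a move of 0.1 kcal/mol. Taking the counted pairs of the class together, 93 pairs of 110 reactions, a single barrier moves by a median of 0.2 kcal/mol, the gap of a pair by a median of 0.2 kcal/mol, signs left aside; eight of ten gaps keep within 0.4 kcal/mol; the order that is called at M06-2X/def2-TZVP, in 60 pairs, stands at ωB97M-V/def2-TZVP in 56, is turned round in none and is too close to call in 4; the count holds this pair too. Where a further pair of the class comes in, the gap at ωB97M-V/def2-TZVP is estimated as the gap at M06-2X/def2-TZVP, plus or minus 0.4 kcal/mol in eight cases of ten; a barrier by itself moves by 0.2 kcal/mol in the median, no further than a gap (0.2 kcal/mol); what is counted is how the change of level carries through a pair, not the error of either level. With 0.1 kcal/mol, the move of this pair's gap lies within the 0.4 kcal/mol that eight of ten keep; the pair's order holds: the vinyl member has the lower barrier at M06-2X/def2-TZVP and at ωB97M-V/def2-TZVP.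

How often such an estimate holds was counted on some computed cases of the class; for further cases it may hold less often.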